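In `CC(C)/[CH:3]=[S+:1]/[O-:2]`, C3 carries an isopropyl group and one hydrogen and is joined to S1, which bears a positive formal charge, while O2, bonded to S1, bears a negative one. In `Clc1ccc([C:7]#[CH:6])cc1`, C7 carries the chlorophenyl ring and C6 carries a single hydrogen, so the two ends of the triple bond are substituted differently. The change as drawn is `CC(C)/[CH:3]=[S+:1]/[O-:2].Clc1ccc([C:7]#[CH:6])cc1>>CC(C)[C@@H:3]1[S:1][O:2][CH:6]=[C:7]1c1ccc(Cl)cc1`. As drawn, from left to right, this step is a 1,3-dipolar cycloaddition of a sulfine (a thiocarbonyl oxide) to an alkyne. Two bonds form, C3-C7 and O2-C6, and a ring of five atoms closes through C3, S1, O2, C6 and C7. C3-S1 drops to a single bond. C7-C6 is drawn triple in the alkyne and double in the ring.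

How high is the barrier of this step? From which starting point is it counted, and how far apart do the possible starting points lie? What becomes of the number when the structures stay and the method changes, and what when a continuum solvent enters?

For all that comes, energies are given in electronic energy at ωB97M-V/def2-TZVP//B3LYP-D3(BJ)/def2-SVP in the gas phase, unless something else is named, and a barrier is counted from the separated molecules. The calculation finds a 21.2 kcal/mol barrier in electronic energy above the separated molecules at ωB97M-V/def2-TZVP//B3LYP-D3(BJ)/def2-SVP in the gas phase. The two partners also form a complex, and this minimum offers a second starting point. The same saddle point has a 26.8 kcal/mol barrier in electronic energy above the complex of the two partners at ωB97M-V/def2-TZVP//B3LYP-D3(BJ)/def2-SVP in the gas phase. How far apart do the two starting points lie with the method that optimised the structures? Counted from the complex of the two partners the barrier in electronic energy at B3LYP-D3(BJ)/def2-SVP in the gas phase is 8.2 kcal/mol higher than counted from the separated molecules. One caution: in a basis of this size each partner borrows the other's basis functions once the two are close, which lowers the complex and the transition state by a few kcal/mol against the separated molecules (basis-set superposition).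

Now the method itself, with every structure held in place. Keeping the structures of the saddle point and of the minima on both sides as B3LYP-D3(BJ)/def2-SVP gave them, the barrier in electronic energy above the separated molecules in the gas phase is 9.8 kcal/mol at B3LYP-D3(BJ)/def2-SVP, 20.3 kcal/mol at B3LYP/6-31G(d), 23.7 kcal/mol at ωB97X-D/def2-TZVP and 21.2 kcal/mol at ωB97M-V/def2-TZVP. Two of these values can also be set directly against the method that supplied the geometries. Set against B3LYP-D3(BJ)/def2-SVP, B3LYP/6-31G(d)//B3LYP-D3(BJ)/def2-SVP raises the barrier, counted from the separated molecules, by 10.5 kcal/mol, both in electronic energy in the gas phase. The second comparison uses a different functional and basis set. Set against B3LYP-D3(BJ)/def2-SVP, ωB97X-D/def2-TZVP//B3LYP-D3(BJ)/def2-SVP raises the barrier, counted from the separated molecules, by 13.9 kcal/mol, both in electronic energy in the gas phase.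

The solvent comes last, with two continuum models for each of two solvents. For toluene, going from the gas phase to a conductor-like polarizable continuum model of toluene at B3LYP-D3(BJ)/def2-SVP, in electronic energy, raises the barrier, counted from the separated molecules, by 1.9 kcal/mol, while going from the gas phase to the SMD (solvation model based on density) continuum model of toluene at B3LYP-D3(BJ)/def2-SVP, in electronic energy, raises the barrier, counted from the separated molecules, by 2.2 kcal/mol. For acetonitrile, going from the gas phase to a conductor-like polarizable continuum model of acetonitrile at B3LYP-D3(BJ)/def2-SVP, in electronic energy, raises the barrier, counted from the separated molecules, by 3.5 kcal/mol, while going from the gas phase to the SMD (solvation model based on density) continuum model of acetonitrile at B3LYP-D3(BJ)/def2-SVP, in electronic energy, raises the barrier, counted from the separated molecules, by 3.2 kcal/mol.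

What remains is where the step leads, the closed ring `CC(C)[C@@H]1SOC=C1c1ccc(Cl)cc1`. The step has a reaction energy of -46.9 kcal/mol in electronic energy between the minima at the two ends of the path at ωB97M-V/def2-TZVP//B3LYP-D3(BJ)/def2-SVP in the gas phase. The calculation also gives a reaction energy of -57.6 kcal/mol in electronic energy between the minima at the two ends of the path at B3LYP-D3(BJ)/def2-SVP in the gas phase.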